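In `C=[C:8]([O:3]C)[C:4](O)=[C:1](O)O>>C=[C:8]=[C:4](O)[C:1](O)(O)[O:3]C` the bond to be made is C1-O3 and the bond to be broken is C8-O3. The bonds that change in this step: a carbon-oxygen bond forms, a carbon-oxygen bond breaks, a carbon-carbon single bond becomes a double bond and a carbon-carbon double bond becomes a single bond; the members of its class, steps that start from one molecule, drawn from two public data sets and recomputed here, share this pattern. The sorting looks at the changing bonds and at which of them share an atom, at nothing beyond in the molecule; the members hold up to 10 non-hydrogen atoms. The reactant is an open chain of four carbon atoms with two double bonds: a terminal methylene carbon is double-bonded to C8, C8 is singly bonded to C4, and C4 is double-bonded to C1. Each of these three labelled carbons carries oxygen: C8 bears the methoxy group through O3, C4 bears one hydroxyl group and C1 bears two. None of the three carries a hydrogen atom. O3 is bonded to C8 and to the methyl carbon, and C1 lies two bonds from C8 along the chain, through C4. At the saddle point C1, C4, C8 and O3, the reacting atoms, form a ring of four atoms. In the same step the methoxy group passes from C8 to C1, C1-C4 drops to a single bond and C4-C8 rises to a double bond. The product is an allene: C8 now stands between two double bonds, to the methylene carbon and to C4, and bears no oxygen, while C1 is a saturated carbon bearing three oxygen atoms, two in hydroxyl groups and O3 of the methoxy group. On geometries from B3LYP-D3(BJ)/def2-SVP throughout: electronic energies in the gas phase, with barriers from the minimum at the reactant end of the path. At M06-2X/def2-TZVP this step's barrier is 74.9 kcal/mol, at ωB97M-V/def2-TZVP 69.5 kcal/mol: a move by -5.4 kcal/mol. The class's own record, 302 steps computed alike: a median move of -3.6 kcal/mol, eight of ten from -4.7 kcal/mol to -2.9 kcal/mol: this step lies under the lower end of that span. Take the barrier at M06-2X/def2-TZVP of a next step computed alike and add the median of its class; the barrier at ωB97M-V/def2-TZVP should lie within 1.1 kcal/mol of that: it held in eight of ten or more of these steps. If nothing is added, this step's barrier at M06-2X/def2-TZVP is 5.4 kcal/mol off the one at ωB97M-V/def2-TZVP; with the median added the sum reads 71.3 kcal/mol and misses by 1.8 kcal/mol: outside the allowance. The 302 steps counted include this step.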